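`F[C:2](=[CH2:3])[N-:7][N+:8]#[C:6]c1ccccc1`

Three groups frame the reacting atoms of this open chain: a fluorine on C2, a methylene end at C3 next to it, and a phenyl ring on C6. The reaction as drawn is `F[C:2](=[CH2:3])[N-:7][N+:8]#[C:6]c1ccccc1>>F[C:2]1=[N:7][N:8]=[C:6](c2ccccc2)[CH2:3]1`.

The step drawn here, read from left to right, is a 1,5-electrocyclisation of an N-vinyl nitrile imine.

What does the reactant look like from one end to the other? C3 bears two hydrogens and is double-bonded to C2. C2 carries the fluorine and is singly bonded to N7. N7 bears a formal negative charge and is singly bonded to N8. N8 bears a formal positive charge and is triple-bonded to C6, and C6 carries the phenyl ring. The two formal charges stand on neighbouring nitrogens, and the molecule as a whole is neutral.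

Which atoms meet? The two ends of this five-atom chain, C3 and C6. The new bond is C6-C3. It is the one bond that forms, and no bond breaks as drawn.

What becomes of the bonds between those two ends? In the same step, C2-C3 drops to a single bond, N7-C2 rises to a double bond, and C6-N8 drops from a triple to a double bond. The link between the two nitrogens is drawn single on both sides of the arrow.

What is new in the product? It is a neutral five-membered ring, closed by the new bond. C3 keeps its two hydrogens and is now the saturated ring member between two carbons. C2 still bears the fluorine, C6 still bears the phenyl ring, and both nitrogens are free of formal charge.

In this class one molecule passes through the saddle point; level, geometries and harmonic frequencies: B3LYP-D3(BJ)/def2-SVP, gas phase; both barriers count from the reactant at its lowest located minimum.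

Added here is the change in zero-point energy, the energy that a molecule's vibrations keep even at absolute zero.

In electronic energy 18.4 kcal/mol, with zero-point energy 18.0 kcal/mol: this reaction's correction comes to -0.4 kcal/mol.

Over 99 counted reactions of the class: a median of -0.7 kcal/mol, -0.8 kcal/mol to -0.5 kcal/mol for four in five.

For a further reaction of the class: its electronic barrier less 0.7 kcal/mol, margin 0.2 kcal/mol: enough in at least four of five counted reactions.

Here: 17.7 kcal/mol with the median correction, 18.0 kcal/mol by the calculation: 0.3 kcal/mol apart, outside the margin.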